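Bonds to make and break, read off the drawn reaction `[CH3:1][OH:7].C/[N:8]=[CH:3]/CC(F)(F)F>>[CH2:1]=[O:7].C[NH:8][CH2:3]CC(F)(F)F`: H1-C3 and H7-N8 form, H1-C1 and O7-H7 break. As drawn, from left to right, this step is an uncatalysed transfer of two hydrogens from an alcohol to an imine.

Taking the two molecules one at a time. The alcohol is methanol, `[CH3:1][OH:7]`. Its carbon, C1, carries three hydrogens and the oxygen O7; H1 is one of those three, and the other two stay on C1 throughout. O7 carries H7 and is otherwise bonded to C1 alone.

The imine is `C/[N:8]=[CH:3]/CC(F)(F)F`, and its double bond joins N8 to C3. N8 carries a methyl group and, as drawn, no hydrogen. C3 carries one hydrogen of its own and a methylene group, and that methylene group leads on to a trifluoromethyl group. All three fluorines sit on that end carbon, so no fluorine stands on a reacting atom, and the bonds of that chain stay as they are. The same goes for the methyl group on N8. Everything is neutral in the drawing, with no formal charge on either side.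

Note the pairing, easy to mix up when redrawing: the hydrogen leaving carbon, H1, lands on carbon, at C3, and the hydrogen leaving oxygen, H7, lands on nitrogen, at N8. Only hydrogens cross between the molecules; no new bond joins a carbon, nitrogen or oxygen of one to those of the other.

C1-O7 rises to a double bond in formaldehyde, `[CH2:1]=[O:7]`. C3-N8 drops to a single bond in the secondary amine `C[NH:8][CH2:3]CC(F)(F)F`, where C3 now bears the former H1 and N8 bears the former H7.

Geometries from B3LYP-D3(BJ)/def2-SVP; on them electronic energies in the gas phase, barriers from the separated molecules. This step's barrier reads 19.7 kcal/mol at B3LYP-D3(BJ)/def2-SVP and 30.9 kcal/mol at ωB97M-V/def2-TZVP, a move by +11.2 kcal/mol. Of its class 92 steps are computed alike: for them that move has a median of +10.8 kcal/mol, and eight of ten lie between +10.2 kcal/mol and +11.9 kcal/mol: this step lies inside that span. The barrier at B3LYP-D3(BJ)/def2-SVP with the class's median added came within 1.1 kcal/mol of the barrier at ωB97M-V/def2-TZVP in eight of ten or more of these steps: allow for as much on a next step of the class. For this step too the sum came within the allowance: 30.5 kcal/mol, 0.4 kcal/mol from its barrier at ωB97M-V/def2-TZVP; taken as it is, the barrier at B3LYP-D3(BJ)/def2-SVP misses that at ωB97M-V/def2-TZVP by 11.2 kcal/mol; this step is itself among the 92 steps counted.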